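`O[CH:8]=[CH2:3].[CH-:6]=[N+:9]=[CH2:5]`

Two bonds have to be made: C8-C6 forms and C5-C3 forms. Nothing breaks outright. I start from what is drawn.

One reactant is `O[CH:8]=[CH2:3]`. It has a carbon-carbon double bond, with the hydroxyl group on C8 and a plain methylene end at C3. The other reactant is `[CH-:6]=[N+:9]=[CH2:5]`. It is a chain of three atoms, C6, N9, C5, with the formal positive charge on N9 and the formal negative charge on C6. The product is `O[CH:8]1[CH:6]=[N:9][CH2:5][CH2:3]1`, a five-membered ring. I walk round it: C8, C6, N9, C5, C3, and back to C8. So each end of the three-atom chain finds one carbon of the alkene. C6 goes to the carbon that bears the hydroxyl group. C5 goes to the methylene end.

What else changes in the drawing? C8-C3 drops to a single bond. C5-N9 drops to a single bond. The formal charges are gone in the product. That settles the bookkeeping.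

Now my questions. Does the path pass through any stop on the way? Where on the path does the transition state lie? How high is it? How far has each new bond come at the points I look at?

I need conventions before any number. For the bonds, by bond order is meant the Wiberg bond order in the IAO basis, by charge the IAO charge. For the energies, energies are given in electronic energy at B3LYP-D3(BJ)/def2-SVP in the gas phase, unless something else is named, and a barrier is counted from the complex of the two partners.

I take the reactant end of the path. There I want the two carbon-carbon distances across the gap and the energy. In the calculation, 4% into the stretch of the path in which the bonds change, the electronic energy at B3LYP-D3(BJ)/def2-SVP in the gas phase stands at 11.6 kcal/mol above the complex of the two partners; C8-C6 is 2.77 Å long (bond order 0.06), C5-C3 is 2.70 Å long (0.06).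

Next, the top. Where is it? The computed path says that the transition state comes at 33% of the stretch of the path in which the bonds change. In terms of the bonds, judged by how far the bond changes have come, the transition state is early. As for stops along the way, the path has a single stage.

How high is the top? The path's own level gives a 17.5 kcal/mol barrier in electronic energy above the complex of the two partners at B3LYP-D3(BJ)/def2-SVP in the gas phase. A second energy on the same geometry gives a 17.6 kcal/mol barrier in electronic energy above the complex of the two partners at ωB97M-V/def2-TZVP//B3LYP-D3(BJ)/def2-SVP in the gas phase.

Now each new bond by itself. Where is its midpoint? For the bond to the hydroxyl-bearing carbon, C8-C6 is half changed at 52% of the stretch of the path in which the bonds change. For the bond to the methylene end, C5-C3 is half changed at 46% of that stretch.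

I move on to the product end. There the ring is what I look at: the same two distances, their bond orders, and where the energy stands. Near the end of the computed path, 97% into the stretch of the path in which the bonds change, the electronic energy at B3LYP-D3(BJ)/def2-SVP in the gas phase stands at 41.8 kcal/mol below the complex of the two partners; C8-C6 is 1.78 Å long (bond order 0.87), C5-C3 is 1.62 Å long (0.97).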